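Notes to self on the loss of dihydrogen from `C[C@@H](O)CNC=O`. On seeing the structures, the forecaster thought of a one-step elimination through a cramped cycle of reacting atoms. The labelled reaction is `C[C@@H](O)C[NH:4][CH:1]=O>>C[C@@H](O)C[N:4]=[C:1]=O.[H][H]`. Read straight off the drawing: H1 is the formyl hydrogen on C1, H4 is the hydrogen on N4, and C1 and N4 are directly bonded. C1-H1 breaks, N4-H4 breaks, and H4-H1 forms. N4-C1 rises to a double bond. The products are `C[C@@H](O)CN=C=O` and `[H][H]`. The chain carrying the hydroxyl group and the methyl group is drawn the same on both sides of the arrow.

Now the reasoning toward the guesses. The forecaster reasoned that the two hydrogens would have to come within bonding range of each other while each was still partly attached to its heavy atom. It reasoned that the orbital geometry of so small a cycle should be poor. The forecaster judged the formyl carbon-hydrogen bond to be a fairly strong one. It thought the bond from nitrogen to hydrogen would be reinforced by the sharing of the nitrogen lone pair with the carbonyl group, and that this sharing would have to be given up as the nitrogen changed its hybridisation. The forecaster assumed the side chain would be a spectator, and it thought the hydroxyl group too remote to help. From all this it expected a barrier of the kind it associated with closed-shell hydrogen extrusions from small carbonyl compounds.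

For the geometry, the forecaster reasoned that the products would cost energy to make, so the saddle point should look like the products. Both breaking bonds were expected to be stretched, and the carbon-hydrogen bond was expected to be stretched further than the other. The forecaster argued that a carbon-bound hydrogen should travel further in eliminations of this sort.

On to the computed path, geometry before energy. The reacting atoms H1, C1, N4 and H4 form a ring of four atoms at the saddle point, and the path has a single stage. I start with the formyl hydrogen. The optimised reactant has a C1-H1 distance of 1.12 Å at the reactant end of the path, and the saddle point has a C1-H1 distance of 1.50 Å at the transition state. The forecast of 1.50 Å for C1-H1 was exactly right, which counts as a hit. Next the hydrogen on nitrogen. Here the starting structure shows an N4-H4 distance of 1.01 Å at the reactant end of the path, and the saddle point shows an N4-H4 distance of 1.40 Å at the transition state. For this second length, the forecast of 1.34 Å for N4-H4 was 0.06 Å too short, which counts as a hit. The new contact between the two hydrogens comes out as an H4-H1 distance of 0.99 Å, to be set beside an H4-H1 distance of 0.76 Å at the product end of the path.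

How far have the bonds come at that point? A convention to fix before answering: bond orders are Wiberg bond orders in the IAO basis and charges are IAO charges, at B3LYP-D3(BJ)/def2-SVP. In these terms C1-H1 stands at 59% of its change in bond order at the transition state, and N4-H4 stands at 66% of its change in bond order. For the new bond, H4-H1 stands at 35% of its change in bond order. Averaged, the three forming and breaking bonds have made 53% of their change in bond order on average. The link between the two heavy atoms carries an N4-C1 bond order of 1.57. On where the saddle point lies along the path: the blind forecast that the transition state would be late does not hold: the transition state is central.

What does the climb cost? The convention for energies: unless something else is named, an energy here is an electronic energy at ωB97M-V/def2-TZVP on geometries from B3LYP-D3(BJ)/def2-SVP in the gas phase, and a barrier is counted from the minimum at the reactant end of the path. The calculation gives an 86.4 kcal/mol barrier in electronic energy above the minimum at the reactant end of the path at ωB97M-V/def2-TZVP//B3LYP-D3(BJ)/def2-SVP in the gas phase. Set against this number, the blind forecast of 76.0 kcal/mol for the barrier in electronic energy above the minimum at the reactant end of the path at ωB97M-V/def2-TZVP//B3LYP-D3(BJ)/def2-SVP in the gas phase was 10.4 kcal/mol too low.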